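I start with what is drawn in `C1COC([C@@H:7]([O:6][CH:5]=[CH2:2])[CH:8]=[CH2:3])O1`. C7 carries three things: the ether oxygen O6, the vinyl group C8 and C3, and a five-membered dioxolane ring. O6 is tied on its other side to C5, which is doubly bonded to the methylene end C2. So I have an allyl group and a vinyl group joined through one oxygen. The two methylene ends, C2 and C3, are free to meet.

I commit to the bond changes. C2-C3 forms. O6-C7 breaks. C5-O6 rises to a double bond, giving the aldehyde. C7-C8 rises to a double bond. C2-C5 drops to a single bond, and C8-C3 drops to a single bond. The reacting atoms close a ring of six atoms at the transition state, a chair. The product is `C1COC(/[CH:7]=[CH:8]/[CH2:3][CH2:2][CH:5]=[O:6])O1`.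

How high is the climb? The forecaster reasoned that the carbon-oxygen bond would be breaking before the new carbon-carbon bond takes shape, and that some positive character would build at the allyl end. It reasoned that the saturated substituent on C7 should ease that charge somewhat. The barrier was therefore expected to lie slightly under that of the unsubstituted ether.

How much energy is released? The forecaster argued that a strong carbonyl group should pay for the exchange, and that the internal trans alkene should add to it.

Now I need a convention: unless something else is named, an energy here is an electronic energy at ωB97M-V/def2-TZVP on geometries from B3LYP-D3(BJ)/def2-SVP in the gas phase, and a barrier is counted from the reactant at its lowest located minimum. With that fixed, the calculation finds a barrier in electronic energy above the reactant at its lowest located minimum at ωB97M-V/def2-TZVP//B3LYP-D3(BJ)/def2-SVP in the gas phase that comes to 31.1 kcal/mol. On the height of the climb, the blind forecast of 27.0 kcal/mol for the barrier in electronic energy above the reactant at its lowest located minimum at ωB97M-V/def2-TZVP//B3LYP-D3(BJ)/def2-SVP in the gas phase lies 4.1 kcal/mol under the calculated value.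

Next I change the starting point. Counting from the end of the path itself, I get a barrier in electronic energy above the minimum at the reactant end of the path at ωB97M-V/def2-TZVP//B3LYP-D3(BJ)/def2-SVP in the gas phase that comes to 31.1 kcal/mol.

Then I change the level and keep the geometries: on the geometries optimised at B3LYP-D3(BJ)/def2-SVP, the saddle point's and those of the minima on both sides, the barrier in electronic energy above the reactant at its lowest located minimum in the gas phase comes to 24.8 kcal/mol at B3LYP-D3(BJ)/def2-SVP, 31.6 kcal/mol at M06-2X/def2-TZVP, 31.7 kcal/mol at ωB97X-D/def2-SVP and 31.1 kcal/mol at ωB97M-V/def2-TZVP. For one of the shifts, set against B3LYP-D3(BJ)/def2-SVP, M06-2X/def2-TZVP//B3LYP-D3(BJ)/def2-SVP raises the barrier, counted from the reactant at its lowest located minimum, by 6.8 kcal/mol, both in electronic energy in the gas phase. For the other, set against B3LYP-D3(BJ)/def2-SVP, ωB97X-D/def2-SVP//B3LYP-D3(BJ)/def2-SVP raises the barrier, counted from the reactant at its lowest located minimum, by 6.9 kcal/mol, both in electronic energy in the gas phase.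

That leaves the two ends of the step, where the computed result is a -18.1 kcal/mol reaction energy in electronic energy between the separate, relaxed molecules of the two sides at ωB97M-V/def2-TZVP//B3LYP-D3(BJ)/def2-SVP in the gas phase. The blind forecast of -19.0 kcal/mol for the reaction energy in electronic energy between the separate, relaxed molecules of the two sides at ωB97M-V/def2-TZVP//B3LYP-D3(BJ)/def2-SVP in the gas phase lies 0.9 kcal/mol under the calculated value and counts as a hit.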